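Look at what sits on the reacting atoms. Here is the diene, `C/[CH:4]=[CH:8]/[CH:9]=[CH:2]/Cl`: C2 at one end carries the chlorine, C4 at the other end carries a methyl group, and C8 and C9 stand in the middle. And the other molecule? It is the aldehyde `CN(C)C(=O)C[CH:7]=[O:3]`, with C7 as the carbonyl carbon and O3 as its oxygen, and a methylene links C7 to the dimethylamide group.

What has to happen? C7 and O3 must each bond to one end of the diene, and you can pair them in two ways. On path 1 and path 2, C4-C7 and C2-O3 form; the chlorine-bearing carbon ends up bonded to the ring oxygen. On path 3 and path 4, C2-C7 and C4-O3 form; here the methyl-bearing carbon ends up bonded to the ring oxygen. Path 2 as drawn is `C/[CH:4]=[CH:8]/[CH:9]=[CH:2]/Cl.CN(C)C(=O)C[CH:7]=[O:3]>>CN(C)C(=O)C[C@H:7]1[C@H:4](C)[CH:8]=[CH:9][C@H:2](Cl)[O:3]1`. Each pairing then splits by name: path 1 and path 3 go endo, path 2 and path 4 go exo. On each of the four paths, C8-C9 rises to a double bond, while C4-C8, C9-C2 and C7-O3 each drop to a single bond. The reacting atoms form a ring of six atoms at the transition state. So you get four products: `C[C@H]1C=C[C@@H](Cl)O[C@H]1CC(=O)N(C)C` from path 1, `C[C@@H]1C=C[C@H](Cl)O[C@H]1CC(=O)N(C)C` from path 2, `C[C@H]1C=C[C@@H](Cl)[C@@H](CC(=O)N(C)C)O1` from path 3 and `C[C@@H]1C=C[C@H](Cl)[C@@H](CC(=O)N(C)C)O1` from path 4.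

Which pairing would you bet on from the structures alone? The forecaster reasoned that C7 would be the electrophilic end and would seek the end of the diene with the greatest electron density. The forecaster thought that the chlorine would push a lone pair into the diene and raise the density at C4. The forecaster judged that the methyl group on C4 would offset this only mildly. The forecaster expected that C4 would bond to C7 and that O3 would close onto C2. The forecaster argued that oxygen and chlorine on one carbon would stabilise the forming ring. The forecaster expected that path 1 and path 2 would lie below path 3 and path 4. Within each pair the forecaster thought that the endo arrangement would be mildly favoured. The barriers should then rise from path 1 through path 2 and path 3 to path 4.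

Unless something else is named, an energy here is an electronic energy at ωB97M-V/def2-TZVP on geometries from B3LYP-D3(BJ)/def2-SVP in the gas phase and a barrier is counted from the separated molecules. The blind forecast that the barriers would rise in the order path 1, path 2, path 3 and path 4 does not hold: in rising order of the barrier in electronic energy above the separated molecules at ωB97M-V/def2-TZVP//B3LYP-D3(BJ)/def2-SVP in the gas phase: path 4, 19.0 kcal/mol; path 1, 21.4 kcal/mol, and path 3, 21.8 kcal/mol, and path 2, 22.1 kcal/mol, about the same.

What do the transition states look like? The bond orders are of Wiberg's kind, in the IAO basis, at B3LYP-D3(BJ)/def2-SVP. Take path 1, which goes endo: C4-C7 has covered 51% of the way to its product bond order at the transition state of path 1, and C2-O3 has covered 29% of the way to its product bond order. Path 2 has the same pairing and goes exo: C4-C7 has covered 50% of the way to its product bond order at the transition state of path 2, and C2-O3 has covered 37% of the way to its product bond order. Now turn to the other pairing, with path 3 in its endo form: C2-C7 has covered 49% of the way to its product bond order at the transition state of path 3, and C4-O3 has covered 37% of the way to its product bond order. Path 4 goes exo: C2-C7 has covered 49% of the way to its product bond order at the transition state of path 4, and C4-O3 has covered 36% of the way to its product bond order.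

Now set path 4 beside path 1. Path 4 is favoured over path 1, of the paths computed, and the barrier in electronic energy above the separated molecules at ωB97M-V/def2-TZVP//B3LYP-D3(BJ)/def2-SVP in the gas phase of path 4 lies 2.4 kcal/mol below that of path 1. Next, put path 3 in the comparison: the barrier in electronic energy above the separated molecules at ωB97M-V/def2-TZVP//B3LYP-D3(BJ)/def2-SVP in the gas phase of path 4 lies 2.8 kcal/mol below that of path 3. And path 2? The barrier in electronic energy above the separated molecules at ωB97M-V/def2-TZVP//B3LYP-D3(BJ)/def2-SVP in the gas phase of path 2 lies 3.1 kcal/mol above that of path 4. Across the four paths you have a range of 3.1 kcal/mol between the lowest and the highest value of the barrier in electronic energy above the separated molecules at ωB97M-V/def2-TZVP//B3LYP-D3(BJ)/def2-SVP in the gas phase in the series.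

How evenly do the two new bonds grow on each path? In rising order of the synchronicity at the transition state: path 1, 0.73; path 2, 0.85, and path 3, 0.86, and path 4, 0.86, about the same. Look again at path 1: at the transition state of path 1, C2-O3 is less advanced than C4-C7. And where do the transition states stand along the paths? The transition state is central in all four paths.

What about the far end of each path, the four products you met at the start? In rising order of the reaction energy in electronic energy between the separate, relaxed molecules of the two sides at ωB97M-V/def2-TZVP//B3LYP-D3(BJ)/def2-SVP in the gas phase: path 2, -32.7 kcal/mol; path 3, -31.5 kcal/mol; path 4, -29.7 kcal/mol, and path 1, -29.0 kcal/mol, about the same.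

One more set of numbers remains, from the stage that supplied the geometries, and you can lay it beside the barriers above. It opens with a 14.1 kcal/mol barrier in electronic energy above the separated molecules at B3LYP-D3(BJ)/def2-SVP in the gas phase on path 1. Next comes a 15.3 kcal/mol barrier in electronic energy above the separated molecules at B3LYP-D3(BJ)/def2-SVP in the gas phase on path 2. Then you have a 16.2 kcal/mol barrier in electronic energy above the separated molecules at B3LYP-D3(BJ)/def2-SVP in the gas phase on path 3. The set closes with a 12.4 kcal/mol barrier in electronic energy above the separated molecules at B3LYP-D3(BJ)/def2-SVP in the gas phase on path 4.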